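The reactant in `C[Si](C)(C)[C@@H:1]1[C:2](=O)[CH:7]=[C:6]1c1ccncc1>>C[Si](C)(C)/[CH:1]=[C:6](\c1ccncc1)[CH:7]=[C:2]=O` carries a trimethylsilyl group and one hydrogen on C1, a stereocentre, and a pyridine ring on C6, attached through the ring carbon para to the ring nitrogen. The step drawn here, read from left to right, is an electrocyclic ring opening of a cyclobutenone to a vinylketene. The four ring atoms of the reactant run C1, C2, C7, C6 and back to C1. C2 is a ketone carbon, double-bonded to its oxygen and flanked by C1 and C7, while C7 bears one hydrogen and is double-bonded to C6. The bond that breaks, C2-C1, joins the silyl-bearing carbon to the carbonyl carbon. C6-C1 rises to a double bond, C7-C6 drops to a single bond, and C2-C7 rises to a double bond. The product is an open chain that runs C1, C6, C7, C2 and ends at the oxygen. In it, C2 has only two neighbours, C7 and the oxygen, and is double-bonded to both. C6 has three carbon neighbours: C1, C7 and the pyridine ring carbon. The double bond between C1 and C6 is drawn with a defined geometry, the silyl group cis to the pyridine ring and trans to C7. C1 has three neighbours in the product and is no longer a stereocentre. The level is B3LYP-D3(BJ)/def2-SVP throughout, and the kind of energy is electronic; every barrier is taken from the reactant at its lowest located minimum; the geometries are those optimised in the gas phase, and a solvent model enters by single-point energies on them. This step has a barrier of 24.9 kcal/mol in the gas phase and one of 26.8 kcal/mol in a conductor-like polarizable continuum model of acetonitrile, and the shift is +1.9 kcal/mol. Looking at all 919 counted steps of this class, eight of ten shifts lie from +0.4 kcal/mol to +2.1 kcal/mol, around a median of +1.4 kcal/mol; this step belongs to those counted and lies within that span. With a further step of the class in view, the barrier in the gas phase plus 1.4 kcal/mol serves as the estimate of the one in the conductor-like model of acetonitrile; the margin that goes with the estimate is 1.0 kcal/mol, the farthest that the span runs from its median; no error of a continuum model is in that margin, only the spread of the shift; at 1.0 kcal/mol the margin is over half of the median's 1.4 kcal/mol: the rule says which way the barrier shifts rather than how far. For the step at hand, 24.9 kcal/mol plus 1.4 kcal/mol gives 26.3 kcal/mol; in the conductor-like model of acetonitrile the calculation finds 26.8 kcal/mol, and that leaves 0.5 kcal/mol, inside the margin; without the 1.4 kcal/mol of the rule the gap is 1.9 kcal/mol.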